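As drawn, the step `ClC(Cl)(Cl)[C:9]([O:5][C@H:4](c1ccoc1)[CH:6]=[CH2:1])=[NH:3]>>ClC(Cl)(Cl)[C:9](=[O:5])[NH:3][CH2:1]/[CH:6]=[CH:4]/c1ccoc1` has a trichloromethyl group on C9, a furan ring on C4 and a vinyl group, made up of C6 and C1, also on C4.

As drawn, from left to right, this step is a [3,3]-sigmatropic rearrangement of an allylic imidate to an amide (the Overman type).

On the left stands `[CH2:1]=[CH:6][C@H:4]([O:5][C:9](=[NH:3])C(Cl)(Cl)Cl)c1ccoc1`. In this molecule O5 links C4 to C9, and C9 carries a double bond to N3, which bears one hydrogen. C4 is a stereocentre, with one hydrogen as its fourth substituent beside O5, C6 and the furan ring. The furan ring has five atoms, four carbons and one oxygen, and it is joined to C4 through a ring carbon that has no bond to the ring oxygen. C1 is the terminal methylene carbon of the vinyl group, double-bonded to C6.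

On the right stands `[O:5]=[C:9]([NH:3][CH2:1]/[CH:6]=[CH:4]/c1ccoc1)C(Cl)(Cl)Cl`, an amide of trichloroacetic acid. Its nitrogen, N3, bears one hydrogen and the methylene carbon C1. The bond N3-C1 is new on the product side. The bond O5-C4 is lost. C9-O5 rises to a double bond, and N3-C9 drops to a single bond. C4-C6 rises to a double bond, and C6-C1 drops to a single bond. The furan ring and C1 stand trans across the new carbon-carbon double bond. C4 bears one hydrogen and is no stereocentre on this side.

Both levels are run on one set of geometries, from B3LYP-D3(BJ)/def2-SVP; all energies are electronic energies in the gas phase; reaction energies are differences between the reactant and the product, each at its lowest located minimum.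

From B3LYP-D3(BJ)/def2-SVP to B3LYP-D3(BJ)/def2-TZVP this step's reaction energy goes from -25.5 kcal/mol to -23.6 kcal/mol: the reaction energy shifts by +1.9 kcal/mol.

Over 279 counted steps of this class, the median shift is +1.6 kcal/mol and eight of ten fall between +0.6 kcal/mol and +2.5 kcal/mol; this step, one of those counted, lies inside that span.

As to a further step of the class, the estimate of the reaction energy at B3LYP-D3(BJ)/def2-TZVP is the value at B3LYP-D3(BJ)/def2-SVP plus 1.6 kcal/mol, allowing 1.0 kcal/mol (how far that span reaches from its median); what the margin covers is the shift's spread among the counted steps, not the error of either level.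

Applied to this step, the rule turns -25.5 kcal/mol into -23.9 kcal/mol (plus 1.6 kcal/mol), against -23.6 kcal/mol at B3LYP-D3(BJ)/def2-TZVP; the two values lie 0.3 kcal/mol apart, inside the margin.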